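An acetyl group on one end of the nitrile imine, a methyl group on its other end and a para-fluorophenyl group on the alkyne are the substituents at the reacting atoms in `CC(=O)[C:4]#[N+:9][N-:5]C.Fc1ccc([C:1]#[CH:2])cc1>>CC(=O)[c:4]1[n:9][n:5](C)[c:1](-c2ccc(F)cc2)[cH:2]1`.

As drawn, from left to right, this step is a 1,3-dipolar cycloaddition of a nitrile imine to an alkyne.

The nitrile imine `C[N-:5][N+:9]#[C:4]C(C)=O` is a chain of three atoms: C4, N9 and N5. C4 carries the acetyl group and is drawn with a triple bond to N9. N9 bears a formal plus charge and has no substituent of its own. N5 bears a formal minus charge and carries the methyl group. The alkyne `[CH:2]#[C:1]c1ccc(F)cc1` has the para-fluorophenyl group on C1 and a hydrogen on C2. The product `CC(=O)c1cc(-c2ccc(F)cc2)n(C)n1` is a neutral pyrazole, a five-membered ring with two neighbouring nitrogens.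

Two bonds form. C4-C2 is a new bond, joining the acetyl-bearing carbon of the nitrile imine to the hydrogen-bearing carbon of the alkyne. N5-C1 is the other new bond, joining the methyl-bearing nitrogen to the aryl-bearing carbon of the alkyne. No pair of atoms joined on the left comes apart on the right. C4-N9 and C2-C1 are both drawn as triple bonds on the left, and on the right both are ring bonds of the pyrazole. In the ring, C2 and its hydrogen stand between C4 and C1, and the formal charges of the left-hand side are gone.

Each reaction energy is taken between the separate, relaxed molecules of the two sides; both levels are run on one set of geometries, from B3LYP-D3(BJ)/def2-SVP; all energies are electronic energies in the gas phase.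

This step's reaction energy reads -111.0 kcal/mol at M06-2X/def2-TZVP and -115.2 kcal/mol at ωB97M-V/def2-TZVP: a shift of -4.2 kcal/mol.

Over 384 counted steps of this class, the median shift is -4.0 kcal/mol and eight of ten fall between -5.1 kcal/mol and -3.1 kcal/mol; this step is among those counted and lies inside that span.

On a further step of the class, the estimate of the reaction energy at ωB97M-V/def2-TZVP is the value at M06-2X/def2-TZVP less 4.0 kcal/mol, with a margin of 1.1 kcal/mol, that span's farthest reach from its median; it is the shift's spread that the margin measures: how near either level comes to the true value is another matter.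

Applied to this step, the rule turns -111.0 kcal/mol into -115.0 kcal/mol (less 4.0 kcal/mol); the value computed at ωB97M-V/def2-TZVP is -115.2 kcal/mol; the difference, 0.2 kcal/mol, is inside the margin.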